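Notes to self, groups first, from the drawing `O=[C:5]1[O:4][CH2:7][C@@H:8]1C(F)(F)F>>O=[C:5]=[CH:8]C(F)(F)F.[O:4]=[CH2:7]`: the trifluoromethyl group sits on C8, and a carbonyl oxygen sits on C5.

As drawn, from left to right, this step is a [2+2] cycloreversion of a beta-lactone to a ketene and a carbonyl compound.

The reactant `O=[C:5]1[O:4][CH2:7][C@@H:8]1C(F)(F)F` is a four-membered lactone. In its ring, C5 is the carbonyl carbon, bonded to O4 and C8, and C7 is a methylene carbon between O4 and C8. C8 also bears one hydrogen and is a stereocentre as drawn. Two molecules stand on the product side. `O=[C:5]=[CH:8]C(F)(F)F` is the ketene, built from C5, C8 and their substituents, and its C8 is no stereocentre. `[CH2:7]=[O:4]` is formaldehyde, built from C7 and O4. C8-C7 breaks and O4-C5 breaks. No pair of atoms is newly bonded on the product side. C8-C5 rises to a double bond, and C7-O4 rises to a double bond.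

By reaction energy is meant the difference between the separate, relaxed molecules of the two sides; electronic energies in the gas phase are used throughout; one set of geometries, optimised at B3LYP-D3(BJ)/def2-SVP, serves both levels. For this step the calculation gives a reaction energy of 32.6 kcal/mol at B3LYP/def2-SVP and of 36.1 kcal/mol at B3LYP-D3(BJ)/def2-SVP; that is a shift of +3.5 kcal/mol. Within the class, over 167 counted steps, the shift has a median of +5.4 kcal/mol, eight of ten from +3.8 kcal/mol to +6.6 kcal/mol; this step is among those counted and lies under that span. As to a further step of the class, the reaction energy at B3LYP-D3(BJ)/def2-SVP is estimated as the one at B3LYP/def2-SVP plus 5.4 kcal/mol, allowing 1.6 kcal/mol (how far the span above reaches from its median); what the margin covers is the shift's spread among the counted steps, not the error of either level. This step by the rule: 32.6 kcal/mol plus 5.4 kcal/mol comes to 38.0 kcal/mol, against 36.1 kcal/mol at B3LYP-D3(BJ)/def2-SVP, 1.9 kcal/mol away, outside the margin.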